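The bonds to break in `FC(F)(F)c1cccc([C:3]2=[CH:7][CH2:6][C:4](=[O:2])[CH2:8]2)c1>>[O+:2]#[C-:4].FC(F)(F)c1cccc([C:3]([CH:7]=[CH2:6])=[CH2:8])c1` are C6-C4 and C8-C4, and the drawing asks for no bond between two atoms that are unbonded in the reactant. The step drawn here, read from left to right, is a cheletropic loss of carbon monoxide from a cyclic ketone to a diene. The reactant is a cyclic ketone: a five-membered ring of carbon atoms with one carbonyl group and one ring double bond. In it, C4 carries O2 as its carbonyl oxygen and has no hydrogen, and its two ring neighbours, C6 and C8, are methylene carbons. The ring double bond joins C3 and C7, with C3 bonded to C8 and C7 bonded to C6. C7 bears one hydrogen, while C3 bears a phenyl ring with a trifluoromethyl group meta to the point of attachment. The product side holds two separate molecules. One is carbon monoxide, made up of C4 and O2 alone and drawn with a positive formal charge on O2 and a negative formal charge on C4; C4-O2 rises to a triple bond. The other is an open-chain diene with the four-carbon chain C8, C3, C7, C6, in which C8 and C6 are methylene ends. C3-C8 rises to a double bond and C6-C7 rises to a double bond, while C7-C3 drops to a single bond. The aryl ring stands on C3, an inner carbon of that chain. One set of geometries, optimised at B3LYP-D3(BJ)/def2-SVP, serves both levels; a reaction energy is the difference between the separate, relaxed molecules of the two sides; all energies are electronic energies in the gas phase. For this step the calculation gives a reaction energy of 31.9 kcal/mol at B3LYP-D3(BJ)/def2-SVP and of 25.2 kcal/mol at B3LYP-D3(BJ)/def2-TZVP, a shift of -6.7 kcal/mol. For this class (454 counted steps), the shift has its median at -6.3 kcal/mol; -6.9 kcal/mol to -5.6 kcal/mol holds eight of ten; among those counted, this step lies inside that span. With a further step of this class in hand, take 6.3 kcal/mol off its reaction energy at B3LYP-D3(BJ)/def2-SVP to estimate the one at B3LYP-D3(BJ)/def2-TZVP, with a margin of 0.7 kcal/mol, as far as that span reaches from the median; such a margin covers the move from one level to the other and says nothing of the error left at the second. Applied to this step, the rule turns 31.9 kcal/mol into 25.6 kcal/mol (less 6.3 kcal/mol), against 25.2 kcal/mol at B3LYP-D3(BJ)/def2-TZVP, a gap of 0.4 kcal/mol, inside the margin.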